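The drawing comes first: `O=[N+]([O-])c1ccc([N:9]=[N+:1]=[N-:4])cc1.COC(=O)C[C:5]#[CH:6]>>COC(=O)C[c:5]1[n:4][n:1][n:9](-c2ccc([N+](=O)[O-])cc2)[cH:6]1`. N9 carries the aryl ring, and a nitro group sits para on that ring. N1 is the middle nitrogen of the azide group, and N4 is its end. C6 carries a hydrogen. C5 carries a methylene group, and that methylene leads to the methyl ester group. Two bonds form: N9-C6 and N4-C5. The product holds a five-membered ring.

As drawn, from left to right, this step is a 1,3-dipolar cycloaddition of an azide to an alkyne.

Now my questions. How high is the barrier of this step? Which kind of energy do I quote it in? From where do I count it?

I fix a convention before I touch a number. What follows is electronic energy at ωB97M-V/def2-TZVP on geometries from B3LYP-D3(BJ)/def2-SVP in the gas phase, with each barrier counted from the separated molecules, wherever nothing else is named. On that footing I get a barrier of 18.8 kcal/mol at ωB97M-V/def2-TZVP//B3LYP-D3(BJ)/def2-SVP in the gas phase, in electronic energy, above the separated molecules.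

Now I go through the kinds of energy, one at a time. Zero-point energy is the first stop. Here I arrive at a barrier of 19.2 kcal/mol at ωB97M-V/def2-TZVP//B3LYP-D3(BJ)/def2-SVP in the gas phase, in electronic energy with zero-point energy, above the separated molecules. Enthalpy is the second stop. I note a barrier of 19.1 kcal/mol at ωB97M-V/def2-TZVP//B3LYP-D3(BJ)/def2-SVP in the gas phase, in enthalpy, above the separated molecules. Free energy is the third stop. With harmonic modes I land on a barrier of 30.8 kcal/mol at ωB97M-V/def2-TZVP//B3LYP-D3(BJ)/def2-SVP in the gas phase, in free energy (harmonic, 1 atm), above the separated molecules.

The low modes are next. The treatment after Grimme places each vibration's entropy between that of a harmonic oscillator and that of a free rotor, closer to the rotor the softer the vibration, while zero-point energy and enthalpy stay harmonic. With it I get a barrier of 32.7 kcal/mol at ωB97M-V/def2-TZVP//B3LYP-D3(BJ)/def2-SVP in the gas phase, in free energy (low modes after Grimme, 1 atm), above the separated molecules.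

I switch the standard state now. The harmonic treatment brings a barrier of 28.9 kcal/mol at ωB97M-V/def2-TZVP//B3LYP-D3(BJ)/def2-SVP in the gas phase, in free energy (harmonic, 1 M), above the separated molecules. The treatment after Grimme brings a barrier of 30.8 kcal/mol at ωB97M-V/def2-TZVP//B3LYP-D3(BJ)/def2-SVP in the gas phase, in free energy (low modes after Grimme, 1 M), above the separated molecules.

The last question is the starting point. Until now I have counted from the separated molecules. The two partners also form a complex, and that minimum is a starting point of its own. From there I read a barrier of 24.1 kcal/mol at ωB97M-V/def2-TZVP//B3LYP-D3(BJ)/def2-SVP in the gas phase, in electronic energy, above the complex of the two partners. In free energy I read a barrier of 25.4 kcal/mol at ωB97M-V/def2-TZVP//B3LYP-D3(BJ)/def2-SVP in the gas phase, in free energy (harmonic, 1 M), above the complex of the two partners.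

How far apart do the two zeros lie? Counted from the complex of the two partners the barrier in electronic energy at B3LYP-D3(BJ)/def2-SVP in the gas phase is 7.2 kcal/mol higher than counted from the separated molecules. One caution: in a basis of this size each partner borrows the other's basis functions once the two are close, which lowers the complex and the transition state by a few kcal/mol against the separated molecules (basis-set superposition).

Where does the step lead? The step has a reaction energy of -66.8 kcal/mol at B3LYP-D3(BJ)/def2-SVP in the gas phase, in electronic energy, between the minima at the two ends of the path. It also has a reaction energy of -68.7 kcal/mol at ωB97M-V/def2-TZVP//B3LYP-D3(BJ)/def2-SVP in the gas phase, in electronic energy, between the minima at the two ends of the path.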